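Both paths start from one molecule, `C[C:3]([CH3:4])([CH2:2]CC#N)[N+:7](C)(C)[O-:8]`. Reading it as I read any starting material, I see a carbon, C3, that holds two methyl groups, a two-carbon chain ending in a cyano group, and a nitrogen, N7. That nitrogen carries a formal plus charge and two methyl groups of its own, and it is bonded to an oxygen, O8, with a formal minus charge. On either path C3-N7 breaks, O8 picks up a hydrogen from a carbon next door to C3, and that carbon ends up double-bonded to C3. Two bonds break and one forms in the same step. The nitrogen leaves as `C[N:7](C)[OH:8]` on both paths. The methyl groups on N7 stay put, and the cyano group at the far end of the chain takes no part in the bonds that change.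

The fork lies in which hydrogen O8 reaches for. C3 has no hydrogen of its own, so any hydrogen that O8 takes has to come from one carbon over. The methylene hydrogen path, with its atoms labelled, is `C[C:3](C)([CH2:2]CC#N)[N+:7](C)(C)[O-:8]>>C[C:3](C)=[CH:2]CC#N.C[N:7](C)[OH:8]`. Here H2-C2 breaks, H2-O8 forms and C2-C3 rises to a double bond. The alkene left behind is `CC(C)=CCC#N`. The methyl hydrogen path is `C[C:3](CCC#N)([CH3:4])[N+:7](C)(C)[O-:8]>>C[C:3](CCC#N)=[CH2:4].C[N:7](C)[OH:8]`. Here H4-C4 breaks, H4-O8 forms and C4-C3 rises to a double bond. The alkene left behind this time is `[CH2:4]=[C:3](C)CCC#N`. The two methyl groups on C3 are alike as drawn, so this one path stands for either of them.

Three things are open. How far have the two bonds to the moving hydrogen come at each transition state? How high is each barrier? And where do the two transition states differ?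

The bond orders are of Wiberg's kind, in the IAO basis and the charges are IAO charges, at B3LYP-D3(BJ)/def2-SVP. Take the methylene hydrogen first. Is it still tied to carbon, or already handed over to oxygen? H2-C2 stands at 44% of its change in bond order at the transition state of the methylene hydrogen path, and H2-O8 stands at 43% of its change in bond order. At the transition state of the methylene hydrogen path, H2-C2 and H2-O8 are about equally far along. Now the same question for the methyl hydrogen. H4-C4 stands at 42% of its change in bond order at the transition state of the methyl hydrogen path, and H4-O8 stands at 41% of its change in bond order. At the transition state of the methyl hydrogen path, H4-C4 and H4-O8 are about equally far along. And where does each saddle point sit along its path? The transition state is central in both paths.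

With both transition states in view, the energies come next. The level is ωB97M-V/def2-TZVP//B3LYP-D3(BJ)/def2-SVP in the gas phase, the energies are given in electronic energy and a barrier is counted from the reactant at its lowest located minimum, unless something else is named. In the calculation, from the methyl hydrogen path to the methylene hydrogen path the barrier in electronic energy above the reactant at its lowest located minimum at ωB97M-V/def2-TZVP//B3LYP-D3(BJ)/def2-SVP in the gas phase goes down by 1.9 kcal/mol, from 27.6 kcal/mol to 25.7 kcal/mol. The methylene hydrogen path is favoured over the methyl hydrogen path, of the paths computed. And what about the far ends of the two paths, each alkene with its partner from the nitrogen side? The reaction energy in electronic energy between the separate, relaxed molecules of the two sides at ωB97M-V/def2-TZVP//B3LYP-D3(BJ)/def2-SVP in the gas phase on the methyl hydrogen path, 5.2 kcal/mol, and that on the methylene hydrogen path, 4.6 kcal/mol, are about the same.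

Now the transition states themselves, beginning at the nitrogen end that both paths share. The two paths are about the same in the share of its change in bond order that C3-N7 has made, the charge on C3, the charge on N7 and the charge on O8, all at the transition state. The place to look next is the moving hydrogen and the carbon it is leaving. The calculation puts 0.23 e on H2 at the transition state of the methylene hydrogen path and -0.29 e on C2. The matching pair on the other path carries 0.23 e on H4 at the transition state of the methyl hydrogen path and -0.44 e on C4.

One last look at the two barriers: the barrier in electronic energy above the reactant at its lowest located minimum at B3LYP-D3(BJ)/def2-SVP in the gas phase on the methylene hydrogen path, 15.5 kcal/mol, is lower than that on the methyl hydrogen path, 18.0 kcal/mol.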